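Notes on this one, starting with what the forecaster had. The forecaster could see the structures, the bonds that change, the level and the medium, and it saw no number from the calculation. The step as drawn: `O=S(=O)(c1ccccc1)[N:1]=[N+:5]=[N-:6].C/[CH:9]=[CH:7]\[N+](=O)[O-]>>C[C@@H:9]1[N:1](S(=O)(=O)c2ccccc2)[N:5]=[N:6][C@@H:7]1[N+](=O)[O-]`. The step drawn here, read from left to right, is a 1,3-dipolar cycloaddition of an azide to an alkene. Partner A is `[N-:6]=[N+:5]=[N:1]S(=O)(=O)c1ccccc1`, which bears N1, N5 and N6, and partner B is `C/[CH:9]=[CH:7]\[N+](=O)[O-]`, which bears C7 and C9. The sulfonyl group stands on N1, the nitro group on C7 and the methyl group on C9. N1-C9 and N6-C7 are the two new bonds, and they close a five-membered ring of N1, N5, N6, C7 and C9.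

Now the forecaster's line of thought. The forecaster reasoned that the sulfonyl group on N1 pulls electron density out of the azide. It mistakenly reasoned that this leaves N6 as the nucleophilic end and N1 as the electrophilic end, though in an azide the substituted nitrogen, N1, is the nucleophilic end and N6 the electrophilic one. The forecaster mistakenly judged C7 to be electron-poor under the nitro group and C9 to be comparatively electron-rich, though the nitro group makes the far carbon, C9, the electrophilic one. From that supposed match N6-C7 should be the more advanced bond and the shorter one, and N1-C9 should be the longer one. The forecaster reasoned that the electronic match would lower the barrier. It also reasoned that the cis alkene and the need to distort both partners would work against that. The forecaster argued that the step should give off a lot of energy since two new bonds form at the expense of pi bonds. So it expected an early transition state with bonds still long relative to the product.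

On to the calculation, geometry first. The saddle point has a single imaginary frequency of 384i cm-1, and the path runs in one stage. The optimised structure has N1-C9 at 2.09 Å at the transition state. The forecast of 2.35 Å for N1-C9 is 0.26 Å longer than the calculated value. Across the ring, the other new bond comes in with N6-C7 at 2.13 Å. The forecast of 2.05 Å for N6-C7 is 0.08 Å shorter than the calculated value and counts as a hit. Side by side, N1-C9 at the transition state, 2.09 Å, is shorter than N6-C7, 2.13 Å. For scale, the path ends with N1-C9 at 1.48 Å at the product end of the path and N6-C7 at 1.47 Å.

Bond orders are Wiberg bond orders in the IAO basis and charges are IAO charges, at B3LYP-D3(BJ)/def2-SVP. With that settled, how far have the bonds come? The bond order of N1-C9 at the transition state, 0.36, and that of N6-C7, 0.36, are about the same. The bonds inside the two partners show an N1-N5 bond order of 1.38 at the transition state, a C9-C7 bond order of 1.44 and an N6-N5 bond order of 2.13. Along the path N1-C9 and N6-C7 change together. N1-C9 has made 39% of its change in bond order at the transition state, and N6-C7 has made 36% of its change in bond order. The two forming bonds have made 37% of their change in bond order on average. The blind forecast that the transition state would be early holds: the transition state is early.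

Energies last. What follows is enthalpy at ωB97X-D/def2-TZVP on geometries from B3LYP-D3(BJ)/def2-SVP in the gas phase wherever nothing else is named, with each barrier counted from the complex of the two partners. On the frontier orbitals, the gap from the HOMO of partner B to the LUMO of partner A at B3LYP-D3(BJ)/def2-SVP, 5.7 eV, is larger than the gap from the HOMO of partner A to the LUMO of partner B at B3LYP-D3(BJ)/def2-SVP, 5.3 eV. Then the cost of deforming the partners: the electronic distortion energy of partner A at B3LYP-D3(BJ)/def2-SVP in the gas phase, 24.7 kcal/mol, is larger than that of partner B, 10.6 kcal/mol. The 24.7 kcal/mol of electronic energy to distort partner A, the 10.6 kcal/mol of electronic energy to distort partner B and the electronic interaction energy of -23.6 kcal/mol between them add up to the barrier of 11.7 kcal/mol in electronic energy above the separated molecules at B3LYP-D3(BJ)/def2-SVP in the gas phase. Across the step as a whole, the calculation has a reaction energy in enthalpy between the minima at the two ends of the path at ωB97X-D/def2-TZVP//B3LYP-D3(BJ)/def2-SVP in the gas phase that comes to -16.9 kcal/mol. And the climb itself carries a barrier in enthalpy above the complex of the two partners at ωB97X-D/def2-TZVP//B3LYP-D3(BJ)/def2-SVP in the gas phase that comes to 25.3 kcal/mol. The blind forecast of 17.0 kcal/mol for the barrier in enthalpy above the complex of the two partners at ωB97X-D/def2-TZVP//B3LYP-D3(BJ)/def2-SVP in the gas phase lies 8.3 kcal/mol under the calculated value.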